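Which of these two ring-to-ring bonds is harder to turn through the plane? Begin with the groups that sit beside each bond, taking the drawing of case A first, `c1(c2c(n(CCCO)n1)C(NCC(c1cc[c:2]([c:5]([cH:6]1)-[c:4]1[cH:3]ccc[c:1]1[O:8]C)[O:7]C)=N2)=O)C(C)(C)C`. Next to the axis of case A, C3 bears a hydrogen, C1 bears a methoxy group, C6 bears a hydrogen and C2 bears a methoxy group. Now put the second drawing next to it, case B, `Cn1c(ncc1)[S:16][c:12]1[c:19](-[c:15]2[c:14](ccc[cH:17]2)[OH:18])[n:13]c(N)nc1`. Around C19-C15 of case B, N13 is bare, C12 bears a sulfur substituent, C17 bears a hydrogen and C14 bears a hydroxy group. Read those two sets of neighbours against each other before you touch any energy. Each shows a biaryl-type turn through the plane. What is alike is the moving part itself: C4-C5 in case A and C19-C15 in case B are each a single bond between two aromatic rings, with a pair of flanking atoms on each ring. What differs is the make-up of those rings: in case A both are benzene rings, whereas in case B a pyrimidine ring, with an amino group on the carbon between its nitrogens, meets a benzene ring. OrbMol v2 (a neural network potential) gave energies and geometries. With that in hand, walk through case A, and picture the two rings swinging toward one plane. Going through the plane brings C1 of case A past C6 and C3 past C2. Both meetings put a methoxy-bearing carbon opposite a hydrogen-bearing carbon. At the top of the barrier the angle between the two ring planes of case A comes to 1°; it is about 55° in the starting form and about 55° in the final form. The torsion C1-C4-C5-C2 of case A is 179° at the top of the barrier. Look next at the two edges of the bond, one contact on each. Where C1 of case A passes C6, O8···H6 closes to 1.90 Å at the top of the barrier. At the top of the barrier, where C3 of case A meets C2, H3···O7 is down to 1.93 Å. The bond itself and the angle at its end are worth a glance too. At the top of the barrier C4-C5 of case A comes to 1.51 Å; it is 1.49 Å in the starting form and 1.49 Å in the final form. At the top of the barrier the angle C1-C4-C5 of case A comes to 125°; it is 121° in the starting form and 121° in the final form. Turn now to the energy scale. The scale is gas-phase electronic energy, from the first minimum. The turn takes a climb of 9.8 kcal/mol to the saddle point for case A. One starting conformer of each molecule was followed. The end minus the start of case A is 0.0 kcal/mol, too little to call one the lower. The end form is drawn like the start form, with the same atoms joined in the same way. The potential imitates ωB97M-V with def2-TZVPD. Case B runs through the same steps, with a ring nitrogen standing where case A has a hydrogen-bearing carbon. Going through the plane brings C12 of case B past C17 and N13 past C14. The twist about C19-C15 of case B reads 4° at the top of the barrier, against about 45° in the starting form and about 40° in the final form. Follow the sulfur on its way along the far ring. Where C12 of case B passes C17, S16···H17 closes to 2.38 Å at the top of the barrier. The group joined through C14-O18 of case B turns as well. The same motion meets a 4.6 kcal/mol barrier for case B. The step of case B ends 1.0 kcal/mol above its start. Each molecule has one located saddle point here, and more may exist. Now lay the two paths side by side. These molecules differ in more than the groups beside the axis. Case A carries a fused ring system with a hydroxypropyl chain and a tert-butyl group, and case B an imidazole ring on its sulfur. Your one-line question gets its answer here. Case A has the higher barrier, 5.2 kcal/mol above that of case B.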